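Let us begin with what the forecaster could see: the drawn structures, the two bonds that change, the level, the medium and the question asked. It could see no number from the calculation, whether energy, length or bond order. So we put on the board just what it had. The step is `O=[N+]([O-])c1ccc([C:8]2=[CH:1][C@H:6]3O[C@@H:3]2[CH:2]=[CH:4]3)cc1>>O=[N+]([O-])c1ccc(-[c:8]2[cH:1][cH:6]o[cH:3]2)cc1.[CH:4]#[CH:2]`.

The step drawn here, read from left to right, is a retro-Diels-Alder loss of an alkyne from a 7-oxanorbornadiene to a furan.

Let us read the left side slowly. C3 and C6 are the two bridgeheads, and a single oxygen atom links them. One carbon bridge runs from C3 through C8 and C1 to C6, with a double bond between C8 and C1. The other bridge runs from C3 through C2 and C4 to C6, with a double bond between C2 and C4. The nitrophenyl group stands on C8, and C8 is bonded to bridgehead C3. The bonds marked to break are C6-C4 and C3-C2, the two single bonds that tie the unsubstituted bridge to the bridgeheads. Once both are gone, C2 and C4 leave as the two-carbon alkyne. C8, C1, C6, C3 and the oxygen remain as the five-membered ring of the furan, with the nitrophenyl group still on C8.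

The forecaster judged the driving force to be strong. It reasoned that the furan ring would bring stabilization and that the small alkyne would be a stable fragment to lose. It concluded that the barrier should lie well below that of an ordinary cyclohexene fragmentation. It reasoned that so strongly downhill a fragmentation should have an early transition state, on the reactant side of the path. The forecaster expected C6-C4 and C3-C2 to be clearly stretched there, yet still short of separated. It assumed that the two halves of the bicycle would behave alike, and it expected the two lengths to be close to each other.

Now we bring in the calculation. Before any energy goes on the board, we agree that energies are given in electronic energy with zero-point energy at ωB97M-V/def2-TZVP//B3LYP-D3(BJ)/def2-SVP in the gas phase, unless something else is named, and a barrier is counted from the reactant at its lowest located minimum. Let us take the step as a whole, and then the climb. For the two ends the calculation has a reaction energy of 12.1 kcal/mol in electronic energy with zero-point energy between the separate, relaxed molecules of the two sides at ωB97M-V/def2-TZVP//B3LYP-D3(BJ)/def2-SVP in the gas phase. At this level the step is uphill, so the forecaster's guess of a strongly downhill fragmentation does not hold. Between those ends lies a barrier in electronic energy with zero-point energy above the reactant at its lowest located minimum at ωB97M-V/def2-TZVP//B3LYP-D3(BJ)/def2-SVP in the gas phase that comes to 38.3 kcal/mol. The blind forecast of 27.0 kcal/mol for the barrier in electronic energy with zero-point energy above the reactant at its lowest located minimum at ωB97M-V/def2-TZVP//B3LYP-D3(BJ)/def2-SVP in the gas phase came out 11.3 kcal/mol too low.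

Next come the atoms and the bonds, and here we agree that the charges are IAO charges and the bond orders are of Wiberg's kind, in the IAO basis, at B3LYP-D3(BJ)/def2-SVP. The transition state has a single imaginary frequency of 555i cm-1. Along the path the bonds change in one stage.

Take C6-C4, the bond between bridgehead C6 and the alkyne carbon C4. The optimised structures have C6-C4 at 1.55 Å at the reactant end of the path and C6-C4 at 2.24 Å at the transition state. The forecast of 2.18 Å for C6-C4 came out 0.06 Å too short, which counts as a hit.

Now the other side, C3-C2, which joins bridgehead C3 to the alkyne carbon C2. In the calculation we find C3-C2 at 1.55 Å at the reactant end of the path and C3-C2 at 2.08 Å at the transition state. The forecast of 2.22 Å for C3-C2 came out 0.14 Å too long, which counts as a hit.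

We can also watch the motion itself: of the stretching of the two breaking bonds in the imaginary mode, C6-C4 makes up 43%.

How do the four carbons of these two bonds look in charge? On the bridgehead end of the first pair we have C6 with a charge of 0.08 e at the reactant end of the path and C6 with a charge of 0.05 e at the transition state. Its alkyne partner shows C4 with a charge of -0.15 e at the reactant end of the path and C4 with a charge of -0.21 e at the transition state. The other bridgehead appears as C3 with a charge of 0.07 e at the reactant end of the path and C3 with a charge of 0.06 e at the transition state. Its partner carries C2 with a charge of -0.16 e at the reactant end of the path and C2 with a charge of -0.21 e at the transition state.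

Now to how far the bonds have come. The two breaking bonds stand at a C6-C4 bond order of 0.35 and a C3-C2 bond order of 0.43. The ring of the coming furan shows a C6-C1 bond order of 1.34, a C8-C3 bond order of 1.24 and a C1-C8 bond order of 1.46. The leaving pair has a C2-C4 bond order of 2.49. C6-C4 has made 64% of its change in bond order, and C3-C2 has made 56% of its change in bond order. The two breaking bonds have made 60% of their change in bond order on average. On the look of this saddle point, the blind forecast that the transition state would be early does not hold: the transition state is central.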